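What takes place at the labelled atoms in the step `C/[N+:5]([CH2-:8])=[CH:3]\C.CS[C:6]#[C:9]C>>CS[C:6]1=[C:9](C)[C@@H:3](C)[N:5](C)[CH2:8]1`, and how does this step stand within its class?

In the ylide, N5 bears a methyl group, C3 bears a methyl group and a hydrogen, and C8 is a methylene end; in the alkyne, C6 bears a methylthio group and C9 a methyl group. As drawn, from left to right, this step is a 1,3-dipolar cycloaddition of an azomethine ylide to an alkyne.

The ylide's reacting chain runs C3, N5, C8, with a double bond C3-N5, a formal positive charge on N5 and a formal negative charge on C8. The alkyne holds its triple bond C9-C6 between the two substituted carbons. The product is one neutral molecule built on a five-membered ring of C6, C9, C3, N5 and C8. Two bonds form. The new bond C3-C9 joins the methyl-bearing carbon of the ylide to the methyl-bearing carbon of the alkyne. The new bond C8-C6 joins the methylene end to the carbon that bears sulfur. C3-N5 drops to a single bond, and the formal charges are gone from N5 and C8. C9-C6 is a double bond in the ring. C3 is a stereocentre in the product, drawn with a defined configuration.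

Both levels are run on one set of geometries, from B3LYP-D3(BJ)/def2-SVP; electronic energies in the gas phase are used throughout; a reaction energy is the difference between the separate, relaxed molecules of the two sides. The reaction energy of this step is -88.8 kcal/mol at B3LYP-D3(BJ)/def2-SVP, -91.9 kcal/mol at ωB97M-V/def2-TZVP: a shift of -3.1 kcal/mol. Among the 482 steps counted for this class, the shift has its median at -3.8 kcal/mol; -5.5 kcal/mol to -1.4 kcal/mol holds eight of ten; among those counted, this step lies inside that span. For a further step in this class, the reaction energy at ωB97M-V/def2-TZVP is estimated as the one at B3LYP-D3(BJ)/def2-SVP less 3.8 kcal/mol, with a margin of 2.4 kcal/mol, that span's farthest reach from its median; the margin tells how well the one level can stand in for the other in this class, not how accurate either is. For this step the rule yields -88.8 kcal/mol less 3.8 kcal/mol, that is -92.6 kcal/mol; at ωB97M-V/def2-TZVP the calculation gives -91.9 kcal/mol; the two values lie 0.7 kcal/mol apart, inside the margin.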